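On seeing `C/[N:7]=[CH:9]/[CH:2]=[C:4](/c1ccccc1F)[CH3:8]>>C[NH:7]/[CH:9]=[CH:2]\[C:4](c1ccccc1F)=[CH2:8]`, the forecaster thought of a hydrogen travelling along a chain of atoms from C8 to N7.

The step drawn here, read from left to right, is a [1,5] sigmatropic shift of hydrogen from a methyl group, cis to the imine carbon and facing the lone pair of nitrogen, to the nitrogen of a 1-azadiene, giving a dienamine.

Which atoms take part? In the reactant, C8 is a methyl carbon on C4, and H8 is one of its three hydrogens. C4 also carries the fluorophenyl group and is doubly bonded to C2. C2 is joined to C9, and C9 is doubly bonded to N7, which carries a methyl group of its own. In the product, the former H8 stands on N7 and C8 is a methylene end. H8-N7 forms and H8-C8 breaks. C8-C4 rises to a double bond, and C2-C9 rises to a double bond. C4-C2 drops to a single bond, and C9-N7 drops to a single bond.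

How high should the barrier be? The forecaster reasoned that nitrogen would be a good hydrogen acceptor through its lone pair and its electronegativity. It expected a price for reaching a cyclic array with a linear hydrogen transfer. It also expected a cost because the diene would have to twist out of its extended form. The forecaster reasoned its way from these items to a single number for the climb.

Where on the path should the transition state lie? The forecaster assumed that the fluorophenyl group would be a spectator on both sides of the step. It expected the two ends of the step to lie close in energy. It concluded that the transition state should be central.

And what should the two bonds to H8 look like at that point? The forecaster pictured the hydrogen about midway between C8 and N7. It expected H8-N7 to be a little shorter than the stretched H8-C8.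

Now to the calculation, and to the hydrogen's two bonds. The methyl carbon starts with H8-C8 at 1.10 Å at the reactant end of the path. The calculation then has H8-C8 at 1.41 Å at the transition state. The forecast of 1.40 Å for H8-C8 is 0.01 Å shorter than the calculated value and counts as a hit.

What of the nitrogen side? The same optimised structure has H8-N7 at 1.31 Å. The forecast of 1.33 Å for H8-N7 is 0.02 Å longer than the calculated value and counts as a hit. The new bond ends with H8-N7 at 1.02 Å at the product end of the path.

How much does the whole step cost, and how high is the climb? Unless the sentence names something else, read every energy as electronic energy at PBE0-D3(BJ)/def2-TZVP on geometries from B3LYP-D3(BJ)/def2-SVP in the gas phase and every barrier as measured from the minimum at the reactant end of the path. The calculation arrives at a reaction energy that comes to 2.1 kcal/mol between the minima at the two ends of the path, in electronic energy at PBE0-D3(BJ)/def2-TZVP//B3LYP-D3(BJ)/def2-SVP in the gas phase. For the climb it gives a barrier of 23.8 kcal/mol above the minimum at the reactant end of the path, in electronic energy at PBE0-D3(BJ)/def2-TZVP//B3LYP-D3(BJ)/def2-SVP in the gas phase. The blind forecast of 33.0 kcal/mol for the barrier in electronic energy above the minimum at the reactant end of the path at PBE0-D3(BJ)/def2-TZVP//B3LYP-D3(BJ)/def2-SVP in the gas phase lies 9.2 kcal/mol over the calculated value.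

Which atoms change their charge on the way? By bond order is meant the Wiberg bond order in the IAO basis, by charge the IAO charge, at B3LYP-D3(BJ)/def2-SVP. The migrating hydrogen appears as H8 with a charge of 0.17 e at the reactant end of the path and H8 with a charge of 0.22 e at the transition state. The computed values for the carbon it leaves are C8 with a charge of -0.40 e at the reactant end of the path and C8 with a charge of -0.47 e at the transition state. Its destination shows N7 with a charge of -0.27 e at the reactant end of the path and N7 with a charge of -0.26 e at the transition state.

How far has each bond come by then? Around the hydrogen, the optimised structure has a bond order of 0.45 for H8-N7 and a bond order of 0.43 for H8-C8. Along the chain, it has a bond order of 1.30 for C8-C4 and a bond order of 1.34 for C2-C9. Next to them stand a bond order of 1.43 for C4-C2 and a bond order of 1.53 for C9-N7. H8-N7 has made 50% of its change in bond order, and H8-C8 has made 54% of its change in bond order. H8-C8 and H8-N7 are about equally far along at the transition state. Along the path the bonds change in one stage.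

Where, then, does the transition state lie on the path? On average the two forming and breaking bonds stand at 52% of their change in bond order at the transition state. The blind forecast that the transition state would be central holds: this is a central transition state.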